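Question: for the step `COC(=O)[N:7]=[N+:6]=[N-:9].C/[CH:1]=[CH:4]/C=O>>COC(=O)[N:7]1[N:6]=[N:9][C@H:1](C)[C@H:4]1C=O`, how high is the barrier, how long are the two forming bonds at the transition state, and what does that transition state look like?

Answer: the forecaster saw the structures, the bonds that change, the level and the medium, and it saw no number of the calculation. The step drawn here, read from left to right, is a 1,3-dipolar cycloaddition of an azide to an alkene. Partner A is `COC(=O)[N:7]=[N+:6]=[N-:9]`, which bears N6, N7 and N9, and partner B is `C/[CH:1]=[CH:4]/C=O`, which bears C1 and C4. On the azide, N7 carries the ester group. On the alkene, C4 carries the aldehyde group and C1 carries the methyl group. N7-C4 and N9-C1 form, and C4-C1 and N7-N6 each drop to a single bond. The product has a ring of five atoms: N7, N6, N9, C1 and C4.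

The forecaster reasoned that both partners were electron-poor and that the orbital match would be mediocre. The barrier was expected to reflect that match, counted from the complex of the two partners. The forecaster argued that the aldehyde group on C4 would make C1 the electrophilic site of the alkene. It reasoned that the ester group on N7 would pull density from the nitrogen chain, and so mistook N9 for the most nucleophilic end, which in an azide is the substituted nitrogen, here N7. On that mistaken premise, N9 should attack C1, and N7 should close onto C4. By the same reasoning, N7-C4 was expected to be the longer forming bond at the transition state, since the ester group would make N7 less nucleophilic and C4 would carry the aldehyde group. N9-C1 was expected to be the shorter one, with both bonds still stretched. The forecaster expected a central transition state.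

Now to the calculation, for which the level is PBE0-D3(BJ)/def2-TZVP//B3LYP-D3(BJ)/def2-SVP in the gas phase, the energies are given in electronic energy and a barrier is counted from the complex of the two partners, unless something else is named. Along the path the bonds change in one stage, and the saddle point on that path has a single imaginary frequency of 334i cm-1.

The optimised structure shows an N7-C4 distance of 2.16 Å at the transition state. The forecast of 2.32 Å for N7-C4 proved 0.16 Å too long. At the other end of the azide, the same structure shows an N9-C1 distance of 2.05 Å. The forecast of 2.10 Å for N9-C1 proved 0.05 Å too long, which counts as a hit. The path ends in the product with an N7-C4 distance of 1.46 Å at the product end of the path and an N9-C1 distance of 1.48 Å.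

How far have the bonds come? Here charges are IAO charges and bond orders are Wiberg bond orders in the IAO basis, at B3LYP-D3(BJ)/def2-SVP. The saddle point carries N7-C4 with a bond order of 0.29 at the transition state and N9-C1 with a bond order of 0.41. The bonds already present in the partners appear as N7-N6 with a bond order of 1.36, C4-C1 with a bond order of 1.45 and N6-N9 with a bond order of 2.11. N7-C4 stands at 31% of its change in bond order, and N9-C1 stands at 42% of its change in bond order. On average the two forming bonds stand at 36% of their change in bond order, and the blind forecast that the transition state would be central does not hold: the transition state is early.

Next come the frontier orbitals and the charge. The gap from the HOMO of partner A to the LUMO of partner B at B3LYP-D3(BJ)/def2-SVP, 6.4 eV, is larger than the gap from the HOMO of partner B to the LUMO of partner A at B3LYP-D3(BJ)/def2-SVP, 5.4 eV. Partner A has taken up 0.10 e of charge at the transition state, and partner B has given up 0.10 e of charge at the transition state.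

The energies close the answer. Reaching the shape of the transition state costs each partner energy, and the electronic distortion energy of partner B at B3LYP-D3(BJ)/def2-SVP in the gas phase, 8.6 kcal/mol, is smaller than that of partner A, 26.3 kcal/mol. The 26.3 kcal/mol of electronic energy to distort partner A, the 8.6 kcal/mol of electronic energy to distort partner B and the electronic interaction energy of -19.0 kcal/mol between them add up to the barrier of 15.9 kcal/mol in electronic energy above the separated molecules at B3LYP-D3(BJ)/def2-SVP in the gas phase. The step as a whole comes with a reaction energy that comes to -23.7 kcal/mol in electronic energy between the minima at the two ends of the path at PBE0-D3(BJ)/def2-TZVP//B3LYP-D3(BJ)/def2-SVP in the gas phase. The height asked for in the question is a barrier of 22.1 kcal/mol in electronic energy above the complex of the two partners at PBE0-D3(BJ)/def2-TZVP//B3LYP-D3(BJ)/def2-SVP in the gas phase; the blind forecast of 23.5 kcal/mol for the barrier in electronic energy above the complex of the two partners at PBE0-D3(BJ)/def2-TZVP//B3LYP-D3(BJ)/def2-SVP in the gas phase proved 1.4 kcal/mol too high, which counts as a hit.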